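Let us put the reactant on the board and read what is drawn: `C/C=C\N[N@H+:9]1[C-:1]=[CH:3]1`. We have a ring of three atoms, made of N9, C1 and C3. N9 carries a hydrogen and a formal positive charge, and outside the ring it is bonded to a second nitrogen. That second nitrogen bears its own hydrogen and a propenyl group, whose double bond is drawn in the cis form with a methyl group at its end. C1 has a formal negative charge and no hydrogen; it is drawn with a double bond to C3. C3 has one hydrogen and is tied to N9 by a single bond.

Now the product next to it: `C/C=C\N[NH:9][C:1]#[CH:3]`. The ring is gone. N9 is neutral, it still holds C1, and C1 and C3 are now drawn with a triple bond, C3 keeping its hydrogen as the end of an alkyne. The nitrogen-nitrogen link and the propenyl arm are drawn as they were. So the bookkeeping is short. N9-C3 breaks. C1-C3 goes from a drawn double to a drawn triple bond. The three reacting atoms are the ring itself.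

What do we want to know? How long is N9-C3 at the points we look at along the path, and what does each point cost? Where on the path does the transition state lie? How high is the barrier? Does the path have one stage or several?

Two conventions go in the corner of the board. On the bonds and charges, the bond orders are of Wiberg's kind, in the IAO basis and the charges are IAO charges. On the energies, energies are given in electronic energy at B3LYP-D3(BJ)/def2-SVP in the gas phase, unless something else is named, and a barrier is counted from the minimum at the reactant end of the path.

We begin near the reactant end and keep our eyes on the ring bond from N9 to the carbon that bears the hydrogen. The calculation gives this picture of it: 5% into the stretch of the path in which the bonds change, the electronic energy at B3LYP-D3(BJ)/def2-SVP in the gas phase stands at 4.3 kcal/mol above the minimum at the reactant end of the path; N9-C3 is 1.49 Å long (bond order 0.87).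

Next we walk on toward the product end and look at the same bond again, at the place where the energy profile has its top. There, 83% into the stretch of the path in which the bonds change, the electronic energy at B3LYP-D3(BJ)/def2-SVP in the gas phase stands at 25.3 kcal/mol above the minimum at the reactant end of the path; N9-C3 is 1.98 Å long (bond order 0.31).

On the location of the saddle, the transition state comes at 83% of the stretch of the path in which the bonds change, and judged by how far the bond changes have come, the transition state is late. As for the form of the profile, the path runs in one stage.

That leaves the height. For the opening of this ring the calculation gives a barrier of 25.3 kcal/mol in electronic energy above the minimum at the reactant end of the path at B3LYP-D3(BJ)/def2-SVP in the gas phase. On the same geometries, the second method gives a barrier of 26.4 kcal/mol in electronic energy above the minimum at the reactant end of the path at ωB97M-V/def2-TZVP//B3LYP-D3(BJ)/def2-SVP in the gas phase.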